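The forecaster pictured a four-membered ring as soon as the two molecules stood side by side. Let us put them on the board ourselves: `[H]/[N:8]=[C:5](/C)O` and `C[CH2:6][OH:2]` on the left, `C[C:5](O)([NH:8][CH2:6]C)[OH:2]` on the right. Reading the drawings, C6-N8 forms, O2-C5 forms and C6-O2 breaks. In the reactant C5 and N8 share a double bond; in the product C5 carries a methyl group, two hydroxyl groups and the nitrogen, and C5-N8 drops to a single bond. The four reacting atoms make a ring of four atoms at the saddle point.

Now the reasoning from the structures alone. The forecaster argued that a ring of this size would give poor orbital overlap for the two events at once. It reasoned that nitrogen would have to approach carbon from the rear while oxygen departs toward the imine carbon, but in fact this ring rules out a rear approach: nitrogen must come from the front, on the oxygen's side. The forecaster judged the hydroxyl group on a primary carbon to be a poor leaving group, and it thought the imine nitrogen only a middling nucleophile. The methyl and ethyl groups were expected to change nothing in this. A high barrier was therefore expected. The forecaster thought the bonds made and the bonds given up would about balance, so it expected a central transition state. Both new bonds should then be stretched at the saddle point. The forecaster reasoned that oxygen would add to the imine carbon somewhat in advance of the displacement, so the new carbon-oxygen distance was expected to be the shorter of the two.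

We turn to the geometry. The calculation gives lengths of 2.39 Å for C6-N8 and 1.58 Å for O2-C5 and 2.04 Å for C6-O2 at the transition state. Before we speak of how much bonding that is, a word on terms: by bond order is meant the Wiberg bond order in the IAO basis, by charge the IAO charge, at B3LYP-D3(BJ)/def2-SVP on the data set's geometries. The calculation gives C6-N8 with a bond order of 0.40 at the transition state and O2-C5 with a bond order of 0.67. For the bond of the alcohol we find C6-O2 with a bond order of 0.39, and for the former double bond C5-N8 with a bond order of 1.26. On the share of change that each new bond has made: C6-N8 stands at 40% of its change in bond order, and O2-C5 stands at 71% of its change in bond order. For the breaking bond, C6-O2 stands at 61% of its change in bond order. On the whole ring: the three forming and breaking bonds have made 57% of their change in bond order on average. The charges at the two ends of the new carbon-oxygen bond come out as O2 with a charge of -0.51 e and C5 with a charge of 0.47 e.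

Next we ask how high this sits, and for that we need a convention: barriers are counted from the separate reactants, each as the data set optimised it on its own; unless something else is named they are given in electronic energy, in the gas phase, at B3LYP-D3/TZVP. The energies are the RGD1 data set's own, at B3LYP-D3/TZVP; the set assigned the saddle point to this reaction with a trained classifier and reports no path followed from it at a DFT level; bond orders and charges are ours, at B3LYP-D3(BJ)/def2-SVP on the data set's geometries. The calculation gives a 75.0 kcal/mol barrier in electronic energy at B3LYP-D3/TZVP in the gas phase (above the separate reactants, each as the data set optimised it on its own). Between the two sides it gives a reaction energy of -9.2 kcal/mol in electronic energy at B3LYP-D3/TZVP in the gas phase (between the molecules of the two sides, each as the data set optimised it on its own). At this level, and counted this way, the reaction lies further downhill than the near balance that the forecaster expected. For the way back we have a reverse barrier in electronic energy at B3LYP-D3/TZVP in the gas phase (above the product as the data set optimised it on its own) that comes to 84.2 kcal/mol.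

Now we go through the items one by one. On the height: the blind forecast of 58.0 kcal/mol for the barrier in electronic energy at B3LYP-D3/TZVP in the gas phase (above the separate reactants, each as the data set optimised it on its own) was 17.0 kcal/mol too low. On the look of the saddle point: the blind forecast that the transition state would be central holds: this is a central transition state. On the new bond to nitrogen: the blind forecast of 2.05 Å for C6-N8 at the transition state was 0.34 Å too short. On the new bond to oxygen: the forecast of 1.85 Å for O2-C5 was 0.27 Å too long.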